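Look at the drawing first: `N#CC[N:4]=[N+:1]=[N-:6].CC(=O)OCC[C:9]#[CH:7]>>CC(=O)OCC[c:9]1[n:4](CC#N)[n:1][n:6][cH:7]1`. N4 of the azide carries a methylene group, and that methylene carries the cyano group. N1 in the middle of the azide has the formal positive charge, and N6 at the bare end has the formal negative charge. On the alkyne, C7 is the end carbon and carries a hydrogen. C9 carries a chain of two methylene groups, and that chain ends in the oxygen of an ester group.

Two bonds form: N4-C9 and N6-C7. The product has a ring of five atoms, three nitrogens and two carbons. The methylene with its cyano group stays on N4, and the chain with its ester stays on C9, so those two groups end up on neighbouring ring atoms.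

The step drawn here, read from left to right, is a 1,3-dipolar cycloaddition of an azide to an alkyne.

A chemist planning this coupling wants one number, the barrier, and wants to know what that number depends on. The saddle point and the minima on both sides were optimised at B3LYP-D3(BJ)/def2-SVP, and every other level is a single-point energy on those geometries. The level is B3LYP-D3(BJ)/def2-SVP in the gas phase, the energies are given in electronic energy and a barrier is counted from the separated molecules, unless something else is named. What does each of the other levels do to the barrier, in which direction and by how much?

Start with the two levels that carry the same functional name and lack the dispersion tag. Set against B3LYP-D3(BJ)/def2-SVP, B3LYP/6-31G(d)//B3LYP-D3(BJ)/def2-SVP raises the barrier, counted from the separated molecules, by 6.4 kcal/mol; both barriers are in electronic energy in the gas phase. With the second basis set of that pair, set against B3LYP-D3(BJ)/def2-SVP, B3LYP/def2-SVP//B3LYP-D3(BJ)/def2-SVP raises the barrier, counted from the separated molecules, by 7.5 kcal/mol; both barriers are in electronic energy in the gas phase.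

Now a change of basis set alone, with the dispersion tag kept. Set against B3LYP-D3(BJ)/def2-SVP, B3LYP-D3(BJ)/def2-TZVP//B3LYP-D3(BJ)/def2-SVP raises the barrier, counted from the separated molecules, by 5.2 kcal/mol; both barriers are in electronic energy in the gas phase.

Two levels remain, each with a different functional and a different basis set. Taking them in turn, set against B3LYP-D3(BJ)/def2-SVP, M06-2X/6-31G(d)//B3LYP-D3(BJ)/def2-SVP raises the barrier, counted from the separated molecules, by 4.8 kcal/mol; both barriers are in electronic energy in the gas phase. For the last one, set against B3LYP-D3(BJ)/def2-SVP, ωB97X-D/6-311+G(d,p)//B3LYP-D3(BJ)/def2-SVP raises the barrier, counted from the separated molecules, by 6.7 kcal/mol; both barriers are in electronic energy in the gas phase.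

What, then, are the barriers themselves? On the geometries optimised at B3LYP-D3(BJ)/def2-SVP, the saddle point's and those of the minima on both sides, the barrier in electronic energy above the separated molecules in the gas phase comes to 7.9 kcal/mol at B3LYP-D3(BJ)/def2-SVP, 14.3 kcal/mol at B3LYP/6-31G(d), 15.4 kcal/mol at B3LYP/def2-SVP, 13.1 kcal/mol at B3LYP-D3(BJ)/def2-TZVP, 12.7 kcal/mol at M06-2X/6-31G(d) and 14.6 kcal/mol at ωB97X-D/6-311+G(d,p).

Now the other end of the path: how does the product with its new ring stand against the two starting molecules, level by level? The count opens with a -77.6 kcal/mol reaction energy at B3LYP-D3(BJ)/def2-SVP in the gas phase, in electronic energy, between the separate, relaxed molecules of the two sides. In the same order of levels, next comes a -71.1 kcal/mol reaction energy at B3LYP/6-31G(d)//B3LYP-D3(BJ)/def2-SVP in the gas phase, in electronic energy, between the separate, relaxed molecules of the two sides. Then stands a -69.8 kcal/mol reaction energy at B3LYP/def2-SVP//B3LYP-D3(BJ)/def2-SVP in the gas phase, in electronic energy, between the separate, relaxed molecules of the two sides. The change of basis set alone brings a -68.6 kcal/mol reaction energy at B3LYP-D3(BJ)/def2-TZVP//B3LYP-D3(BJ)/def2-SVP in the gas phase, in electronic energy, between the separate, relaxed molecules of the two sides. The two remaining levels close the count, the first with a -81.8 kcal/mol reaction energy at M06-2X/6-31G(d)//B3LYP-D3(BJ)/def2-SVP in the gas phase, in electronic energy, between the separate, relaxed molecules of the two sides. The second has a -77.9 kcal/mol reaction energy at ωB97X-D/6-311+G(d,p)//B3LYP-D3(BJ)/def2-SVP in the gas phase, in electronic energy, between the separate, relaxed molecules of the two sides.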